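How high is the barrier of the step `CC[C:7]1=[CH:1][CH:4]=[CH:8][C@@H:3]1[SiH:9](C)C>>CC[C:7]1=[CH:3][C@@H:8]([SiH:9](C)C)[CH:4]=[CH:1]1` at each of four levels of theory, and how far does each single-point number lie from the number at the level where the geometry was found?

Si9-C8 forms and Si9-C3 breaks; these are the only two bonds made or broken outright. Everything else in the ring is a change of bond order. On the left, C1-C7 and C8-C4 are the two double bonds of the ring. C3 is its saturated carbon, and it carries the dimethylsilyl group and a hydrogen. On the right, C3-C7 and C4-C1 are the two double bonds, and C8 is the saturated carbon that carries the silyl group. So C3-C7 rises to a double bond, and C4-C1 rises to a double bond. C8-C4 drops to a single bond, and C1-C7 drops to a single bond. The ring has five carbons on both sides of the arrow, and the ethyl group stays on C7. C3 and C8 are neighbours in the ring, so the silyl group ends on the atom next to the one it left.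

The step drawn here, read from left to right, is a [1,5]-sigmatropic shift of a silyl group around a cyclopentadiene ring.

The saddle point and the minima on both sides were optimised at B3LYP-D3(BJ)/def2-SVP. Three further levels are single points on those geometries. Two questions are open. How high does each level put the barrier on this step? And what energy does each level give between the two sides of the arrow?

Energies are given in electronic energy at B3LYP-D3(BJ)/def2-SVP in the gas phase, unless something else is named, and a barrier is counted from the reactant at its lowest located minimum. The optimisation of the saddle point comes with a barrier in electronic energy above the reactant at its lowest located minimum at B3LYP-D3(BJ)/def2-SVP in the gas phase that comes to 15.4 kcal/mol. The first single point brings a barrier in electronic energy above the reactant at its lowest located minimum at B3LYP/6-31G(d)//B3LYP-D3(BJ)/def2-SVP in the gas phase that comes to 15.6 kcal/mol. The second brings a barrier in electronic energy above the reactant at its lowest located minimum at M06-2X/6-31G(d)//B3LYP-D3(BJ)/def2-SVP in the gas phase that comes to 13.3 kcal/mol. The third brings a barrier in electronic energy above the reactant at its lowest located minimum at ωB97X-D/6-311+G(d,p)//B3LYP-D3(BJ)/def2-SVP in the gas phase that comes to 16.0 kcal/mol.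

Now the energy between the two sides of the arrow. The optimised minima come with a reaction energy in electronic energy between the separate, relaxed molecules of the two sides at B3LYP-D3(BJ)/def2-SVP in the gas phase that comes to 0.5 kcal/mol. The first single point on those minima has a reaction energy in electronic energy between the separate, relaxed molecules of the two sides at B3LYP/6-31G(d)//B3LYP-D3(BJ)/def2-SVP in the gas phase that comes to -0.8 kcal/mol. The second has a reaction energy in electronic energy between the separate, relaxed molecules of the two sides at M06-2X/6-31G(d)//B3LYP-D3(BJ)/def2-SVP in the gas phase that comes to 0.3 kcal/mol. The third has a reaction energy in electronic energy between the separate, relaxed molecules of the two sides at ωB97X-D/6-311+G(d,p)//B3LYP-D3(BJ)/def2-SVP in the gas phase that comes to 0.4 kcal/mol.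

That leaves the barrier at each single point set against the barrier at the level of the geometry, in the same order. For the first single point, going from B3LYP-D3(BJ)/def2-SVP to B3LYP/6-31G(d)//B3LYP-D3(BJ)/def2-SVP, in electronic energy in the gas phase, moves the barrier, counted from the reactant at its lowest located minimum, by 0.3 kcal/mol, which counts as about the same. For the second, going from B3LYP-D3(BJ)/def2-SVP to M06-2X/6-31G(d)//B3LYP-D3(BJ)/def2-SVP, in electronic energy in the gas phase, lowers the barrier, counted from the reactant at its lowest located minimum, by 2.1 kcal/mol. For the third, going from B3LYP-D3(BJ)/def2-SVP to ωB97X-D/6-311+G(d,p)//B3LYP-D3(BJ)/def2-SVP, in electronic energy in the gas phase, moves the barrier, counted from the reactant at its lowest located minimum, by 0.6 kcal/mol, which counts as about the same.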